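In the reaction `[H]/N=[C:3](/[NH2:2])[N:1](C)[C:8](=C)N>>C[N:1]=[C:3]=N.C=[C:8](N)[NH2:2]`, a methyl group sits on N1, an imino group and the amino nitrogen N2 sit on C3, and a second amino group and a methylene end sit on C8. Sorted by what happens to the bonds, this step stands with steps that start from one molecule, from a public data set, recomputed alike, in which likewise a carbon-nitrogen bond forms, two carbon-nitrogen bonds break and a carbon-nitrogen single bond becomes a double bond. Of a structure only the changing bonds, and which of them have an atom in common, decide on membership; 10 non-hydrogen atoms is the largest member's size. The reactant is a guanidine: C3 bears three nitrogens, namely the imino nitrogen, N2 and N1. N1 is bonded to three carbons, C3, C8 and the methyl carbon, and it links the guanidine to the vinyl unit that C8 carries. C8 is double-bonded to the methylene end. One molecule gives two. In the same step, C8-N2 forms, C3-N2 breaks, N1-C8 breaks and N1-C3 rises to a double bond. At the saddle point the reacting atoms N1, C3, N2 and C8 form a ring of four atoms. The first product, `C[N:1]=[C:3]=N`, is methylcarbodiimide, in which C3 now bears two double bonds, one of them to N1. The second product, `C=[C:8](N)[NH2:2]`, is a diaminoethene, in which C8 now bears N2 beside its original amino group. Gas phase, electronic energies, barriers from the minimum at the reactant end of the path; the geometries come from B3LYP-D3(BJ)/def2-SVP. This step's barrier reads 65.3 kcal/mol at B3LYP-D3(BJ)/def2-SVP and 64.5 kcal/mol at ωB97M-V/def2-TZVP, a move by -0.8 kcal/mol. Eight of ten of the 162 steps of its class computed alike show a move between -2.4 kcal/mol and +4.5 kcal/mol, with a median of +0.1 kcal/mol: this step lies inside that span. In the median the class hardly moves, by +0.1 kcal/mol: what matters is the allowance; for a next step computed alike expect the barrier at ωB97M-V/def2-TZVP within 4.4 kcal/mol of its barrier at B3LYP-D3(BJ)/def2-SVP plus the class's median: it held in eight of ten or more of these steps. Left as it stands, this step's 65.3 kcal/mol at B3LYP-D3(BJ)/def2-SVP lies 0.8 kcal/mol from its barrier at ωB97M-V/def2-TZVP; with the median added the sum reads 65.4 kcal/mol and misses by 0.9 kcal/mol: within the allowance; for this one step adding the median widens the miss. This step belongs to the 162 steps counted.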